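Which bonds change when a terminal alkyne meets a chloroborane in the step below, and what margin does the barrier of this step call for on a further step of its class? In `c1csc([C:9]#[CH:5])c1`, C9 carries a thiophene ring, joined through the ring carbon next to sulfur, and C5, the end of the alkyne, carries one hydrogen. In `C[B:4](C)[Cl:3]`, B4 is a three-coordinate boron carrying two methyl groups and Cl3. The reaction as drawn is `c1csc([C:9]#[CH:5])c1.C[B:4](C)[Cl:3]>>C[B:4](C)/[C:9](c1cccs1)=[CH:5]\[Cl:3]`. The step drawn here, read from left to right, is a haloboration of an alkyne, boron and the halogen adding to one side over four centres. Two bonds form and one breaks. B4 attaches to C9, the alkyne carbon that bears the ring, and C9-B4 forms. B4-Cl3 breaks, and Cl3 passes from B4 to C5, the alkyne carbon that bears the hydrogen, where C5-Cl3 forms. C9-C5 drops from a triple bond to a double bond. The product is `C[B:4](C)/[C:9](=[CH:5]\[Cl:3])c1cccs1`. In it, C9 carries the ring, B4 and the double bond to C5, while C5 carries Cl3 and its hydrogen. B4 ends with three carbon neighbours: the two methyl carbons and C9. No structure was relaxed in a solvent model: each such model acts on the gas-phase geometries as they are; barriers are told in electronic energy, at B3LYP-D3(BJ)/def2-SVP; the zero of every barrier is the separated molecules. This step's barrier stands at 17.4 kcal/mol in the gas phase and at 16.9 kcal/mol in a conductor-like polarizable continuum model of acetonitrile: a change of -0.5 kcal/mol. Among the steps counted for the class, 56 in all, the median of the shifts is -3.3 kcal/mol, and -5.6 kcal/mol to -1.0 kcal/mol is the span of eight in ten; this step belongs to those counted and lies above that span. Turning to a further step of this class, the barrier in the gas phase less 3.3 kcal/mol serves as the estimate of the one in the conductor-like model of acetonitrile, in most cases within 2.3 kcal/mol (so far does the span reach from its median); such a margin leaves the continuum model's own error aside; at 2.3 kcal/mol the margin is over half of the median's 3.3 kcal/mol: the rule says which way the barrier shifts rather than how far. For the step at hand, 17.4 kcal/mol less 3.3 kcal/mol gives 14.1 kcal/mol; the barrier computed in the conductor-like model of acetonitrile is 16.9 kcal/mol, a distance of 2.8 kcal/mol, outside the margin; had nothing been taken off, only 0.5 kcal/mol would lie between the two: this step is served better without the rule.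

How often such an estimate holds was counted on some computed cases of the class; for further cases it may hold less often.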